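How high is the barrier for this step, and where do the two moving hydrogens sit at the transition state?

Let us begin with what the forecaster could see: the structures of the two reactants and the list of bonds that change, and no number from any calculation. Here is the step as drawn: `FC(F)(F)CO[C@@:11]([O-:1])([NH2+:8]CCC)C(=O)N(Cc1ccccc1)c1cc2c(N(C[C@](O2)(C)CO)C)cc1.c1c[nH:4][c:9](cc1)=[O:7]>>C(F)(CO[C@@:11]([NH:8]CCC)(C(=O)N(Cc1ccccc1)c1ccc2N(C)C[C@@](CO)(C)Oc2c1)[OH:1])(F)F.[c:9]1([n:4]cccc1)[OH:7]`. The step is a proton relay through 2-pyridone which converts a zwitterionic tetrahedral adduct into the neutral form.

Read the left side slowly. C11 carries O1, which bears the formal negative charge, and N8, which bears the formal positive charge and holds H8. C11 also carries the trifluoroethoxy group and the amide carbonyl carbon. In the pyridone, H4 is bonded to N4 and O7 is double-bonded to C9. On the right side the former H4 is bonded to O1 and the former H8 is bonded to O7. So two bonds form, O1-H4 and H8-O7, and two break, N8-H8 and N4-H4.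

What could a reader of those structures make of this? The forecaster reasoned that charges separated across one carbon would be very costly in the gas phase. It expected the trifluoroethoxy group and the amide carbonyl to soften the alkoxide only somewhat. It thought the adduct would therefore be a high-energy species, held only shallowly by the pyridone. The forecaster concluded that neutralising the charges should release a lot of energy and that the barrier should be small. It expected the price of tautomerising the pyridone to be small next to that gain.

For the hydrogens, the forecaster argued that O1 would be by far the strongest base present and that H4 would be fairly acidic. It expected H4 to lie largely on O1 at the saddle, strongly shared with N4. It expected H8 to be less far transferred. An oxygen becoming anionic should pull on it, and N8-H8 should be clearly stretched beyond its normal length.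

Now to the calculation. Behind both geometries and energies stands a neural network potential named OrbMol v2. Barriers start from the starting minimum, in gas-phase electronic energy; at the reactant end the molecules lie together as one complex.

For the step as a whole, the calculation reports a -2.0 kcal/mol reaction energy between the two end minima, with the products together as one complex. At this level, and between these minima, the step releases less energy than the forecaster expected. The height you asked about is a barrier of 4.8 kcal/mol. The blind forecast of 2.5 kcal/mol for the barrier lies 2.3 kcal/mol under the calculated value. Only one starting arrangement and conformer of the partners was followed.

Now the two hydrogens, beginning with H4. In the reactants the pyridone has N4-H4 of length 1.05 Å in the path's first minimum. At the transition state the structure shows an N4-H4 length of 1.35 Å at the saddle point. On the oxygen side the computation finds an O1-H4 separation of 1.14 Å in the transition structure. The forecast of 1.10 Å for O1-H4 is 0.04 Å shorter than the calculated value. The product has O1-H4 of length 0.99 Å at the product end of the path.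

Turn next to H8 and its new partner O7. The saddle point has an H8-O7 length of 1.51 Å in the transition structure, and the product has H8-O7 of length 1.00 Å at the end of the path. O1-H4 at the transition state, 1.14 Å, is shorter than H8-O7, 1.51 Å.

Distances are one measure of these bonds, and bond orders are another. The Wiberg bond orders are those of GFN2-xTB. For the two bonds around H4, the saddle point shows an O1-H4 bond order of 0.50 in the transition state and an N4-H4 bond order of 0.36. Around H8 it shows an H8-O7 bond order of 0.18 and an N8-H8 bond order of 0.71. The heavy-atom bonds beside the moving hydrogens come in with a C11-O1 bond order of 1.14 and an O7-C9 bond order of 1.39.

The remaining distance belongs to N8 and H8. The reactants have N8-H8 at 1.04 Å at the reactant end of the path, and the saddle point has N8-H8 measuring 1.10 Å at the transition state. The guess of 1.20 Å for N8-H8 is 0.10 Å longer than the calculated value. The potential approximates ωB97M-V with def2-TZVPD. A correction fitted to DFT on like steps lowered the energy of the saddle point by three tenths of a kcal/mol. Electronic energies contain no zero-point energy, while a hydrogen moves in this step.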